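Bonds to track in `CO[C:3]1=[N:5][C@H:4](c2ccc(Cl)cc2)[CH2:6]1>>CO[C:3](/[N:5]=[CH:4]/c1ccc(Cl)cc1)=[CH2:6]`: C6-C4 breaks, C6-C3 rises to a double bond, N5-C4 rises to a double bond, and C3-N5 drops to a single bond. The reactant is a ring of four atoms, C3, N5, C4 and C6, with a methoxy group on C3 and a chlorophenyl group on C4. C6 is the ring's methylene. C6-C4 breaks, so the ring opens and the four atoms stay linked as a chain, with C6 as a methylene end. Both groups stay on their carbons.

The step drawn here, read from left to right, is a four-electron ring opening of a 1-azetine.

The saddle point and the minima on both sides were optimised at B3LYP-D3(BJ)/def2-SVP. Every other level in these notes is a single point on those structures. Open questions for me: how high is the barrier at the level of the optimisation? What is the reaction energy there? How far do both numbers differ when the basis set changes, and when the functional changes?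

Convention for these notes: what follows is electronic energy at B3LYP-D3(BJ)/def2-SVP in the gas phase wherever nothing else is named, with each barrier counted from the reactant at its lowest located minimum. The step as drawn needs a barrier of 28.4 kcal/mol in electronic energy above the reactant at its lowest located minimum at B3LYP-D3(BJ)/def2-SVP in the gas phase. For its two sides the calculation gives a reaction energy in electronic energy between the separate, relaxed molecules of the two sides at B3LYP-D3(BJ)/def2-SVP in the gas phase that comes to -6.1 kcal/mol.

First single point: the same functional with another basis set. On the same geometries the step needs a barrier of 27.3 kcal/mol in electronic energy above the reactant at its lowest located minimum at B3LYP-D3(BJ)/def2-TZVP//B3LYP-D3(BJ)/def2-SVP in the gas phase. Its two sides come out with a reaction energy in electronic energy between the separate, relaxed molecules of the two sides at B3LYP-D3(BJ)/def2-TZVP//B3LYP-D3(BJ)/def2-SVP in the gas phase that comes to -6.6 kcal/mol. As a shift, in electronic energy in the gas phase, the change from B3LYP-D3(BJ)/def2-SVP to B3LYP-D3(BJ)/def2-TZVP//B3LYP-D3(BJ)/def2-SVP lowers the barrier, counted from the reactant at its lowest located minimum, by 1.1 kcal/mol.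

Next comes a second functional, with two basis sets in turn. On those geometries the step now needs a barrier of 34.3 kcal/mol in electronic energy above the reactant at its lowest located minimum at M06-2X/6-31G(d)//B3LYP-D3(BJ)/def2-SVP in the gas phase. Beside it goes a reaction energy in electronic energy between the separate, relaxed molecules of the two sides at M06-2X/6-31G(d)//B3LYP-D3(BJ)/def2-SVP in the gas phase that comes to -0.1 kcal/mol. As a shift, in electronic energy in the gas phase, the change from B3LYP-D3(BJ)/def2-SVP to M06-2X/6-31G(d)//B3LYP-D3(BJ)/def2-SVP raises the barrier, counted from the reactant at its lowest located minimum, by 5.9 kcal/mol.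

Same functional, other basis set. Here the step needs a barrier of 33.2 kcal/mol in electronic energy above the reactant at its lowest located minimum at M06-2X/6-311+G(d,p)//B3LYP-D3(BJ)/def2-SVP in the gas phase. For the two sides, note a reaction energy in electronic energy between the separate, relaxed molecules of the two sides at M06-2X/6-311+G(d,p)//B3LYP-D3(BJ)/def2-SVP in the gas phase that comes to -0.7 kcal/mol. Written as a shift, in electronic energy in the gas phase, the change from B3LYP-D3(BJ)/def2-SVP to M06-2X/6-311+G(d,p)//B3LYP-D3(BJ)/def2-SVP raises the barrier, counted from the reactant at its lowest located minimum, by 4.8 kcal/mol.

Now a third functional, again with two basis sets in turn. On the same geometries the step needs a barrier of 35.5 kcal/mol in electronic energy above the reactant at its lowest located minimum at ωB97X-D/def2-SVP//B3LYP-D3(BJ)/def2-SVP in the gas phase. Its counterpart for the two sides is a reaction energy in electronic energy between the separate, relaxed molecules of the two sides at ωB97X-D/def2-SVP//B3LYP-D3(BJ)/def2-SVP in the gas phase that comes to 1.6 kcal/mol. As a shift, in electronic energy in the gas phase, the change from B3LYP-D3(BJ)/def2-SVP to ωB97X-D/def2-SVP//B3LYP-D3(BJ)/def2-SVP raises the barrier, counted from the reactant at its lowest located minimum, by 7.0 kcal/mol.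

Last entry for my notes: the third functional with its other basis set. The step here needs a barrier of 34.4 kcal/mol in electronic energy above the reactant at its lowest located minimum at ωB97X-D/def2-TZVP//B3LYP-D3(BJ)/def2-SVP in the gas phase. The two sides come with a reaction energy in electronic energy between the separate, relaxed molecules of the two sides at ωB97X-D/def2-TZVP//B3LYP-D3(BJ)/def2-SVP in the gas phase that comes to 1.3 kcal/mol. Written as a shift, in electronic energy in the gas phase, the change from B3LYP-D3(BJ)/def2-SVP to ωB97X-D/def2-TZVP//B3LYP-D3(BJ)/def2-SVP raises the barrier, counted from the reactant at its lowest located minimum, by 6.0 kcal/mol.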